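The sulfone ring of `O=[S:6]1(=O)[CH2:1][CH:4]=[CH:8][C@@H:2]1c1cccc(F)c1` has five atoms: S6, which carries two oxygens, the methylene carbon C1, the alkene carbons C4 and C8, and C2, which bears a phenyl ring with a meta fluorine. In this step `O=[S:6]=O`, sulfur dioxide, leaves and `[CH2:1]=[CH:4]/[CH:8]=[CH:2]/c1cccc(F)c1` remains as the diene. C1-S6 breaks and C2-S6 breaks, C1-C4 rises to a double bond, C8-C2 rises to a double bond, and C4-C8 drops to a single bond.

The forecaster reasoned that the aryl ring should weaken C2-S6 and take up a developing radical or partial charge at C2. The barrier would then lie under that of the unsubstituted sulfone. The meta fluorine should neither help nor hinder much. The forecaster argued that the formation of sulfur dioxide and the gain of conjugation should supply the main push toward the transition state. The aryl ring should also extend that conjugation in the diene and lower the reaction energy relative to the parent case. The forecaster reasoned that splitting one molecule into two with the loss of two sigma bonds would still be uphill in electronic energy. It reasoned that the entropy gain would play no part in that count.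

A barrier needs a convention before it has a value: unless something else is named, an energy here is an electronic energy at ωB97M-V/def2-TZVP on geometries from B3LYP-D3(BJ)/def2-SVP in the gas phase, and a barrier is counted from the reactant at its lowest located minimum. The calculation places the saddle point at a barrier of 29.4 kcal/mol in electronic energy above the reactant at its lowest located minimum at ωB97M-V/def2-TZVP//B3LYP-D3(BJ)/def2-SVP in the gas phase. The blind forecast of 31.0 kcal/mol for the barrier in electronic energy above the reactant at its lowest located minimum at ωB97M-V/def2-TZVP//B3LYP-D3(BJ)/def2-SVP in the gas phase lies 1.6 kcal/mol over the calculated value and counts as a hit. The overall step has a reaction energy in electronic energy between the separate, relaxed molecules of the two sides at ωB97M-V/def2-TZVP//B3LYP-D3(BJ)/def2-SVP in the gas phase that comes to 13.4 kcal/mol. As for the overall balance, the blind forecast of 12.0 kcal/mol for the reaction energy in electronic energy between the separate, relaxed molecules of the two sides at ωB97M-V/def2-TZVP//B3LYP-D3(BJ)/def2-SVP in the gas phase lies 1.4 kcal/mol under the calculated value and counts as a hit.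

The same saddle point can be quoted in other kinds of energy. Zero-point energy is the vibrational energy that every molecule keeps in its lowest vibrational state. With this term the step has a barrier of 27.5 kcal/mol in electronic energy with zero-point energy above the reactant at its lowest located minimum at ωB97M-V/def2-TZVP//B3LYP-D3(BJ)/def2-SVP in the gas phase. The enthalpy gives a barrier of 27.9 kcal/mol in enthalpy above the reactant at its lowest located minimum at ωB97M-V/def2-TZVP//B3LYP-D3(BJ)/def2-SVP in the gas phase. Free energy comes next, with a barrier of 26.4 kcal/mol in free energy (harmonic, 1 atm) above the reactant at its lowest located minimum at ωB97M-V/def2-TZVP//B3LYP-D3(BJ)/def2-SVP in the gas phase. The treatment of the low modes is the following variation, and it gives a barrier of 26.7 kcal/mol in free energy (low modes after Grimme, 1 atm) above the reactant at its lowest located minimum at ωB97M-V/def2-TZVP//B3LYP-D3(BJ)/def2-SVP in the gas phase. The change of standard state, taken at the end of the series, gives a barrier of 26.4 kcal/mol in free energy (harmonic, 1 M) above the reactant at its lowest located minimum at ωB97M-V/def2-TZVP//B3LYP-D3(BJ)/def2-SVP in the gas phase and a barrier of 26.7 kcal/mol in free energy (low modes after Grimme, 1 M) above the reactant at its lowest located minimum at ωB97M-V/def2-TZVP//B3LYP-D3(BJ)/def2-SVP in the gas phase.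

The method can also change while the geometries stay as they are. With the saddle point and the minima on both sides kept as optimised at B3LYP-D3(BJ)/def2-SVP, the barrier in electronic energy above the reactant at its lowest located minimum in the gas phase comes to 15.7 kcal/mol at B3LYP-D3(BJ)/def2-SVP, 23.9 kcal/mol at M06-2X/6-311+G(d,p), 25.7 kcal/mol at M06-2X/6-31G(d), 24.8 kcal/mol at ωB97X-D/6-311+G(d,p) and 29.4 kcal/mol at ωB97M-V/def2-TZVP. Set against the geometry's own level, the step shows three shifts. First, in electronic energy in the gas phase, the change from B3LYP-D3(BJ)/def2-SVP to M06-2X/6-311+G(d,p)//B3LYP-D3(BJ)/def2-SVP raises the barrier, counted from the reactant at its lowest located minimum, by 8.2 kcal/mol. Likewise, in electronic energy in the gas phase, the change from B3LYP-D3(BJ)/def2-SVP to M06-2X/6-31G(d)//B3LYP-D3(BJ)/def2-SVP raises the barrier, counted from the reactant at its lowest located minimum, by 9.9 kcal/mol. Finally, in electronic energy in the gas phase, the change from B3LYP-D3(BJ)/def2-SVP to ωB97X-D/6-311+G(d,p)//B3LYP-D3(BJ)/def2-SVP raises the barrier, counted from the reactant at its lowest located minimum, by 9.1 kcal/mol.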